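The first thought on seeing the structures would go to the sulfur atom and to the carbon that carries bromine. The step as drawn is `C[S:4]Cc1ccccc1F.C=C[CH2:5][Br:2]>>C=C[CH2:5][S@+:4](C)Cc1ccccc1F.[Br-:2]`. As drawn, from left to right, this step is a bimolecular alkylation of a sulfide by an alkyl halide to a sulfonium salt. Partner A is `C[S:4]Cc1ccccc1F`, which bears S4, and partner B is `C=C[CH2:5][Br:2]`, which bears Br2 and C5.

What do the drawings show? In partner A, S4 carries a methyl group and a benzyl group with fluorine on its ring. In partner B, C5 carries bromine and a vinyl group. S4-C5 forms and C5-Br2 breaks, which leaves S4 with three carbon groups and a positive charge beside a free bromide.

How high should the barrier be? The forecaster reasoned that S4 would attack C5 from the side opposite bromine. It thought sulfur a reasonably good nucleophile and bromide a good leaving group. The forecaster argued that the neighbouring vinyl group should activate C5. The forecaster thought the fluorine too remote to change the picture. A polar medium should help a neutral pair on its way to a pair of ions. The forecaster reasoned from these points to a single figure for the barrier.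

How long should the two changing bonds be at the saddle point, and where should that point lie? The forecaster pictured a trigonal-bipyramidal arrangement at C5. It expected the carbon-bromine bond to be stretched beyond its normal length. The forecaster reasoned that the large sulfur would give a forming bond longer than a normal one. The forecaster judged both partial bonds comparably extended and the transition state central.

Now the calculation, and the height of the barrier. Barriers are counted from the separated molecules; unless something else is named they are given in electronic energy, in a conductor-like polarizable continuum model of acetonitrile, at ωB97M-V/def2-TZVP//B3LYP-D3(BJ)/ma-def2-SVP (with p functions on hydrogen); the geometries were optimised in that medium too. In the calculation, the barrier in electronic energy above the separated molecules in a conductor-like polarizable continuum model of acetonitrile, always with the saddle point and the minima on both sides as optimised at B3LYP-D3(BJ)/ma-def2-SVP (with p functions on hydrogen), comes to 6.2 kcal/mol at B3LYP-D3(BJ)/ma-def2-SVP (with p functions on hydrogen), 7.2 kcal/mol at B3LYP-D3(BJ)/def2-TZVP, 11.3 kcal/mol at PBE0-D3(BJ)/def2-TZVP, 14.9 kcal/mol at ωB97X-D/def2-TZVP and 15.2 kcal/mol at ωB97M-V/def2-TZVP. The blind forecast of 18.0 kcal/mol for the barrier in electronic energy above the separated molecules at ωB97M-V/def2-TZVP//B3LYP-D3(BJ)/ma-def2-SVP (with p functions on hydrogen) in a conductor-like polarizable continuum model of acetonitrile was 2.8 kcal/mol too high.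

What separates the two ends of the step? Between them stands a -5.6 kcal/mol reaction energy in electronic energy between the separate, relaxed molecules of the two sides at ωB97M-V/def2-TZVP//B3LYP-D3(BJ)/ma-def2-SVP (with p functions on hydrogen) in a conductor-like polarizable continuum model of acetonitrile.

What part does the medium play in the climb? Going from the gas phase to a conductor-like polarizable continuum model of acetonitrile at B3LYP-D3(BJ)/ma-def2-SVP (with p functions on hydrogen), both on the geometries optimised in a conductor-like polarizable continuum model of acetonitrile, in electronic energy, lowers the barrier, counted from the separated molecules, by 9.5 kcal/mol.

What of the bond that breaks? It sets out from C5-Br2 at 2.02 Å at the reactant end of the path. The optimised saddle point has C5-Br2 at 2.63 Å at the transition state. The forecast of 2.45 Å for C5-Br2 was 0.18 Å too short.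

What of the bond that forms? The path ends with S4-C5 at 1.85 Å at the product end of the path, and the saddle point has S4-C5 at 2.63 Å at the transition state. The forecast of 2.35 Å for S4-C5 was 0.28 Å too short.

Where does the charge go on the way up? The charges are IAO charges and the bond orders are of Wiberg's kind, in the IAO basis, at B3LYP-D3(BJ)/ma-def2-SVP (with p functions on hydrogen). Sulfur goes from S4 with a charge of 0.04 e at the reactant end of the path to S4 with a charge of 0.25 e at the transition state. Bromine goes from Br2 with a charge of -0.15 e at the reactant end of the path to Br2 with a charge of -0.67 e at the transition state. Counted over the whole molecule, partner A has given up 0.28 e of charge at the transition state.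

Last comes the question of how far along the path the saddle point lies. The path runs in one stage. As for the sequence, along the path C5-Br2 changes before S4-C5. The bond orders at the saddle point are an S4-C5 bond order of 0.29 at the transition state and a C5-Br2 bond order of 0.36. S4-C5 has made 31% of its change in bond order, and C5-Br2 has made 61% of its change in bond order. The two forming and breaking bonds have made 46% of their change in bond order on average. The blind forecast that the transition state would be central holds: this is a central transition state.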